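One bond has to break in `CC(C)C[C:7]1(C)[NH:5][NH:9]1>>[H]/[N:9]=[NH+:5]/[C-:7](C)CC(C)C`, and that bond is C7-N9. No new bond has to be made between atoms that stand apart in the reactant. What has to be made is a double bond out of a single one: N5-N9 rises to a double bond.

Read the two sides of the arrow one at a time. The reactant is a three-membered ring built from one carbon and two nitrogens. C7 carries a methyl group and an isobutyl group, and N5 and N9 each carry one hydrogen. On the other side the ring is gone and the three atoms stand in an open chain, with N5 in the middle, bonded to C7 on one side and to N9 on the other. Neither hydrogen changes its nitrogen, and the methyl and isobutyl groups stay on C7. The drawing puts a formal negative charge on C7 and a formal positive charge on N5, so a neutral ring goes over to a neutral chain with two opposite formal charges on neighbouring atoms.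

Anyone planning around a ring like this has a few things to ask. How much energy does it take to break the ring open? Where along the way does the transition state lie? Do the bonds change in one go, or one after the other? And how does the open chain compare in energy with the ring?

Two conventions hold for all that comes next. The level is B3LYP-D3(BJ)/def2-SVP in the gas phase and the energies are given in electronic energy, unless something else is named; a barrier is counted from the minimum at the reactant end of the path. By bond order is meant the Wiberg bond order in the IAO basis, by charge the IAO charge.

The atoms to watch are C7 and N9, the pair that has to come apart. At 3% of the stretch of the path in which the bonds change the electronic energy at B3LYP-D3(BJ)/def2-SVP in the gas phase is 10.8 kcal/mol above the minimum at the reactant end of the path, with C7-N9 at 1.58 Å (bond order 0.93).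

Next comes the breaking bond itself: at what place on the path is it midway through its change? C7-N9 is half changed at 55% of the stretch of the path in which the bonds change.

Now to the top of the climb, the saddle point between the ring and the open chain. The transition state lies at 72% of that stretch, and judged by how far the bond changes have come, the transition state is late. The height of that saddle point is a barrier in electronic energy above the minimum at the reactant end of the path at B3LYP-D3(BJ)/def2-SVP in the gas phase that comes to 44.7 kcal/mol. Beside it stands a barrier in electronic energy above the minimum at the reactant end of the path at ωB97M-V/def2-TZVP//B3LYP-D3(BJ)/def2-SVP in the gas phase that comes to 49.7 kcal/mol.

That leaves the question of sequence among the bond changes. As for their order, along the path the bonds change in one stage.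

Then back to the atoms C7 and N9, at the place where the stretch of bond changes comes to its close. What is left of the bond between them there? At 100% of the stretch of the path in which the bonds change the electronic energy at B3LYP-D3(BJ)/def2-SVP in the gas phase is 37.8 kcal/mol above the minimum at the reactant end of the path, with C7-N9 at 2.18 Å (bond order 0.40). At 100% of that stretch the path is not yet at its end: the energy there lies 34.4 kcal/mol above the minimum at the product end of the path. The calculation gives a reaction energy in electronic energy between the minima at the two ends of the path at B3LYP-D3(BJ)/def2-SVP in the gas phase that comes to 3.4 kcal/mol. On the same geometries the more reliable ωB97M-V/def2-TZVP gives this step a reaction energy of +10.8 kcal/mol.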